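`C[C:8](=[S:4])[O:6][c:2]1ccccc1-c1ccc(Cl)cc1>>C[C:8]([S:4][c:2]1ccccc1-c1ccc(Cl)cc1)=[O:6]`

`C[C:8](=[S:4])[O:6][c:2]1ccccc1Oc1ccccc1>>C[C:8]([S:4][c:2]1ccccc1Oc1ccccc1)=[O:6]`

The pair shown is made of two reactions of a single class: each time, from left to right as drawn, a 1,3 shift of an aryl group from oxygen to sulfur in O-aryl thiono compounds.

Same in both the 4-chlorophenyl member and the phenoxy member: four labelled atoms, namely ring carbon C2, oxygen O6, carbon C8 and sulfur S4, with a methyl group on C8. Each side of each reaction is a single molecule, and the two sides hold the same atoms.

On the left-hand side, C2 is bonded to O6, O6 to C8, and C8 to S4 through a double bond, with S4 as the terminal atom. On the right-hand side, C2 is bonded to S4, S4 to C8, and C8 to O6 through a double bond, with O6 as the terminal atom. C2-S4 forms, a bond the left-hand side lacks. C2-O6 breaks and is gone from the right-hand side. In the drawing, O6-C8 rises to a double bond and C8-S4 drops to a single bond.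

The one changed group stands on the ring carbon next to C2. In the 4-chlorophenyl member it is a 4-chlorophenyl group, joined to that ring carbon through a carbon-carbon bond, with its chlorine para on the outer ring. In the phenoxy member it is a phenoxy group, joined to that ring carbon through its own ether oxygen, a separate atom from O6. On the left-hand side the group is next to the carbon that holds O6; on the right-hand side it is next to the carbon that holds S4.

Which member has the lower, that is the more negative, reaction energy is said only for differences above 1.0 kcal/mol; either member's reaction energy is a difference between the reactant and the product, each at its lowest located minimum: right-hand side less left-hand side; the structures of reactants and products were optimised once, in the gas phase, and both media use them; the level B3LYP-D3(BJ)/def2-SVP and electronic energy are common to the four reaction energies.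

In the gas phase the reaction energy of the 4-chlorophenyl member is -10.0 kcal/mol and that of the phenoxy member -11.9 kcal/mol, so that the phenoxy member lies 1.9 kcal/mol lower.

In a conductor-like polarizable continuum model of toluene, -10.2 kcal/mol is computed as the reaction energy of the 4-chlorophenyl member, -12.2 kcal/mol as that of the phenoxy member; the phenoxy member's reaction energy is the lower of the two, by 2.0 kcal/mol.

The difference, the phenoxy member's reaction energy less the 4-chlorophenyl member's, is itself a reaction energy: that of a formal exchange, the phenoxy member's reaction run forwards and the 4-chlorophenyl member's run backwards.

The 4-chlorophenyl member's reaction energy shifts by -0.2 kcal/mol between the gas phase and the conductor-like model of toluene; the phenoxy member's shifts by -0.3 kcal/mol: the difference goes from -1.9 kcal/mol to -2.0 kcal/mol, a change of 0.1 kcal/mol.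

From 145 reactions of this class 160 pairs were formed and counted: the median shift of a reaction energy is 0.3 kcal/mol in size, the median change of a difference 0.1 kcal/mol; eight in ten differences change by 0.3 kcal/mol or less; a lower member can be named in the gas phase in 60 pairs: in the conductor-like model of toluene the same member is lower in 53, the other in none, and the call is too close in 7; this pair is one of the pairs counted for the class.

For one more pair from the class, the difference in the gas phase serves as the estimate in the conductor-like model of toluene, to within 0.3 kcal/mol eight times out of ten; the ranking is kept in 53 of 60 ranked pairs; a difference changes by 0.1 kcal/mol in the median, a reaction energy on its own shifts by 0.3 kcal/mol: at least twice as much; agreement between the two settings is counted; the accuracy of the continuum model is a separate matter.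

Held against that rule, this pair's difference changes by 0.1 kcal/mol, within the rule's 0.3 kcal/mol; in the gas phase as in the conductor-like model of toluene, the lower reaction energy belongs to the phenoxy member.

How often such an estimate holds was counted on some computed cases of the class; for further cases it may hold less often.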